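A: The forecaster reasoned at first sight that this chain held a diene and an alkene.

B: Show the chain, with what it becomes.

A: The step as drawn: `C/[CH:6]=[CH:8]/CCC/[CH:4]=[CH:3]/[C:9](Cl)=[CH2:5]>>C[C@H:6]1[CH2:5][C:9](Cl)=[CH:3][C@H:4]2CCC[C@@H:8]21`. The step drawn here, read from left to right, is an intramolecular Diels-Alder reaction.

B: Read the atoms for me. Which carbons do what?

A: C5, C9, C3 and C4 run in a row as the four-carbon unit, with chlorine on C9 and C5 as its methylene end. C6 and C8 share the other double bond, and a methyl group stands on C6. Three methylene carbons link C4 to C8.

B: And what has to change in the drawing?

A: Two bonds form, C5-C6 and C4-C8. C9-C3 rises to a double bond. C5-C9 drops to a single bond. C3-C4 drops to a single bond. C6-C8 drops to a single bond. The product has a six-membered ring fused to a five-membered ring, and the chlorine and the methyl group stay on their carbons.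

B: With only those structures, how did the forecaster think about the height of the climb?

A: The forecaster judged that neither partner was electronically activated. It reasoned that the chlorine would be only a weak perturbation. It expected an essentially thermal, unpolarised barrier that the tether would lower somewhat.

B: And the two new bonds?

A: The forecaster expected them to differ. It reasoned that the tether would pull C4 and C8 into close contact and make C4-C8 the shorter forming bond. It thought that the methyl group on C6 would hold C5-C6 back and leave that bond the longer one.

B: What about the saddle point as a whole?

A: The forecaster pictured both bonds partly formed and the diene partly flattened. It concluded that the transition state would be central between reactant and product.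

B: Then to the calculation. How high is the climb?

A: First the convention: what follows is electronic energy at ωB97X-D/def2-TZVP on geometries from B3LYP-D3(BJ)/def2-SVP in the gas phase, with each barrier counted from the reactant at its lowest located minimum, wherever nothing else is named. The climb comes out as a barrier of 31.4 kcal/mol in electronic energy above the reactant at its lowest located minimum at ωB97X-D/def2-TZVP//B3LYP-D3(BJ)/def2-SVP in the gas phase. The blind forecast of 27.0 kcal/mol for the barrier in electronic energy above the reactant at its lowest located minimum at ωB97X-D/def2-TZVP//B3LYP-D3(BJ)/def2-SVP in the gas phase proved 4.4 kcal/mol too low. Across the whole step the calculation has a -35.7 kcal/mol reaction energy in electronic energy between the reactant and the product, each at its lowest located minimum at ωB97X-D/def2-TZVP//B3LYP-D3(BJ)/def2-SVP in the gas phase.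

B: Now the geometry. What are the two forming bonds doing at the saddle point?

A: The optimised structure has C5-C6 at 2.28 Å at the transition state. The forecast of 2.38 Å for C5-C6 proved 0.10 Å too long, which counts as a hit. The second forming bond appears as C4-C8 at 2.21 Å. The forecast of 2.15 Å for C4-C8 proved 0.06 Å too short, which counts as a hit. C5-C6 at the transition state, 2.28 Å, is longer than C4-C8, 2.21 Å. For scale, the new bonds end with C5-C6 at 1.54 Å at the product end of the path and C4-C8 at 1.53 Å.

B: Which shape is this, and what moves in the mode that crosses the saddle?

A: This is the trans path: at the saddle point the two rings meet at a reacting carbon-carbon bond, and the two atoms on its carbons that lie in neither ring are on opposite sides of that bond. The saddle point carries a single imaginary frequency of 477i cm-1. Of the stretching of the two forming bonds in the imaginary mode, C5-C6 makes up 57%.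

B: How do the bond orders stand?

A: One definition comes in here: by bond order is meant the Wiberg bond order in the IAO basis, by charge the IAO charge, at B3LYP-D3(BJ)/def2-SVP. The two new bonds show a bond order of 0.35 for C5-C6 at the transition state and a bond order of 0.35 for C4-C8. Around the four-carbon unit the transition state has a bond order of 1.34 for C9-C3, a bond order of 1.50 for C5-C9 and a bond order of 1.48 for C3-C4. The alkene carbons share a bond order of 1.50 for C6-C8.

B: And the course of the path?

A: The path has a single stage. Along the path C5-C6 and C4-C8 change together.

B: How far have the forming bonds come at the top?

A: C5-C6 has made 36% of its change in bond order at the transition state, and C4-C8 has made 35% of its change in bond order. At the transition state, C5-C6 and C4-C8 are about equally far along. On average the two forming bonds stand at 35% of their change in bond order at the transition state. The blind forecast that the transition state would be central does not hold: the saddle point is early.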